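How high is the barrier for `[CH:7]#[N+:2][CH2-:3].C=CC(=O)[CH:5]=[CH2:9]>>C=CC(=O)[C@H:5]1[CH:7]=[N:2][CH2:3][CH2:9]1`, and which bonds have to change on the way there?

Start with the bonds. C7-C5 and C3-C9 have to be made. Nothing has to break outright, but C5-C9 drops to a single bond, and the carbon-nitrogen triple bond of the left-hand reactant appears in the product as a double bond.

Now read the two partners. `[CH:7]#[N+:2][CH2-:3]` is a chain of three heavy atoms. C7 bears one hydrogen and is triple-bonded to N2, N2 bears the formal positive charge, and C3 is a methylene carbon with the formal negative charge. The two ends of this chain, C7 and C3, are the atoms that take up the new bonds.

`C=CC(=O)[CH:5]=[CH2:9]` is a ketone with a vinyl group on each side of the carbonyl carbon. One of the two vinyl groups reacts: C5 is its inner carbon, bonded to the carbonyl carbon, and C9 is its methylene end. The other vinyl group and the carbonyl group appear unchanged in the product.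

Now connect the atoms: C7 attaches to the inner carbon C5, and C3 attaches to the methylene end C9. The product `C=CC(=O)[C@H:5]1[CH:7]=[N:2][CH2:3][CH2:9]1` holds a five-membered ring, built from three atoms of one partner and two of the other. Going round it, one meets C5, C7, N2, C3, C9, and then C5 again. C5 keeps its hydrogen and now has C7, C9 and the carbonyl carbon as neighbours, which makes it a stereocentre as drawn. C7 keeps its hydrogen too and is double-bonded to N2, while C3 and C9 are two adjacent methylene groups of the ring. The product is drawn with no formal charges. Both new bonds, C7-C5 and C3-C9, arise in the same step, and in the transition state of this step the carbonyl group is s-cis to the reacting C5-C9 double bond.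

Each number in a solvent rests on single points at the gas-phase geometries, in electronic energy at B3LYP-D3(BJ)/def2-SVP, and is set against the gas phase; the barrier is counted from the complex of the two partners; up to 0.5 kcal/mol counts as about the same.

For this step the calculation gives a barrier of 4.5 kcal/mol in the gas phase.

In the conductor-like model acetonitrile lowers the barrier by 1.6 kcal/mol and toluene lowers it by 0.8 kcal/mol.

In SMD acetonitrile lowers the barrier by 1.4 kcal/mol and toluene lowers it by 0.9 kcal/mol.

Which of the two continuum models is used, the conductor-like one or SMD, moves the barrier by no more than 0.5 kcal/mol for either solvent.

Charges are IAO charges.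

The labelled atoms are C7, N2 and C3 of the three-atom chain and C5 and C9 of the reacting vinyl group; at them C7-C5 and C3-C9 form, C5-C9 drops to a single bond, and the carbon-nitrogen triple bond becomes a double bond.

At the transition state the labelled atoms bear 0.11 e less charge, signs aside, than at the reactant end of the path.

In every 100 steps computed alike whose labelled atoms bear over 0.10 e less charge, signs aside, at the transition state, acetonitrile in the conductor-like model lowers the barrier in 31, raises it in 33 and leaves it about the same in 36: this step belongs to the 31 with the lower barrier; in SMD acetonitrile lowers this step's barrier.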